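Drawn structures first: `c1ccccc1/[CH:4]=[CH:9]/C(N[C@H]1CCCC[C@@H]1O)=O.[CH:8]1C[CH:6]=[CH:7][CH:3]=1.O=c1c(c(c1=O)Nc1ccccc1)Nc1ccccc1>>c1c(cccc1)[C@@H:4]1[C@H:9]([C@H:8]2[CH:3]=[CH:7][C@@H:6]1C2)C(N[C@H]1CCCC[C@@H]1O)=O.c1(Nc2c(Nc3ccccc3)c(c2=O)=O)ccccc1`

On the left, the substrate has the alkene C9=C4, with the amide carbonyl on C9 and a phenyl group on C4. The amide nitrogen sits on a cyclohexane ring that also bears a hydroxyl group. The cyclopentadiene has two double bonds, C6=C7 and C3=C8, and its ring methylene links C6 and C8. The diphenylsquaramide stands unchanged on both sides. Reading across, C4-C6 forms and C9-C8 forms. In the product, C9-C4, C6-C7 and C3-C8 are single bonds, C7-C3 has risen to a double bond, and the ring methylene bridges C6 and C8.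

The reaction is a Diels-Alder reaction of an unsaturated carbonyl compound with a squaramide beside it.

The forecaster had the drawings, the changing bonds, the method and the questions, but no number. The forecaster reasoned that the amide was a weak acceptor because its nitrogen donated into the carbonyl. It thought that the phenyl group on C4 would add conjugation that reaction would remove. The forecaster judged this alkene sluggish on both counts. The forecaster expected the diphenylsquaramide to grip the amide carbonyl oxygen through its two nitrogen-hydrogen groups. That grip should lower the acceptor orbital and polarise the alkene. The forecaster judged the cyclopentadiene a good diene. The forecaster concluded with one value for the barrier.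

For the geometry, the forecaster reasoned that the carbonyl would make C4 the electrophilic end. The forecaster expected C4-C6 to run ahead of C9-C8. The forecaster thought that activation of the carbonyl by the diphenylsquaramide would enhance this imbalance. It argued that the phenyl group on C4 would work against it because that group could stabilise developing charge or radical character there. The forecaster concluded that the transition state would be moderately asynchronous, with C4-C6 clearly shorter than C9-C8.

Now the calculation. Coordinates and energies were obtained with a neural network potential named OrbMol v2. The potential imitates ωB97M-V/def2-TZVPD. A small network trained on similar steps at the potential's target DFT level corrected both geometries and energies. Barriers count from the minimum at the start of the path, in gas-phase electronic energy; at the start of the path the molecules lie together as a single complex.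

This step has a barrier of 19.4 kcal/mol. The blind guess of 19.0 kcal/mol for the barrier ended up 0.4 kcal/mol too low. For the whole step the calculation gives an energy change of -19.9 kcal/mol from one end of the path to the other, with the products still together as one complex. The barrier is counted from one arrangement and conformer of the partners, and a lower one may exist.

Next, the two new bonds, with the product as reference. The product shows C4-C6 at 1.57 Å at the path's product end and C9-C8 at 1.57 Å in the path's last minimum. The Wiberg bond orders were computed with GFN2-xTB. The two forming bonds carry a C4-C6 bond order of 0.35 at the saddle point and a C9-C8 bond order of 0.30. The alkene of the substrate shows a C9-C4 bond order of 1.42. The carbon chain of the cyclopentadiene shows a C6-C7 bond order of 1.44, a C7-C3 bond order of 1.41 and a C3-C8 bond order of 1.46.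

Last, the lengths behind those bond orders. The computed structure shows C4-C6 at 2.14 Å at the transition state. The forecast of 2.12 Å for C4-C6 proved 0.02 Å too short. The other forming bond comes with C9-C8 at 2.24 Å at the saddle point. The guess of 2.42 Å for C9-C8 came out 0.18 Å too long. The drawing leaves out a hydrogen bond from a hydrogen on nitrogen of the diphenylsquaramide to a carbonyl oxygen (two bonds from C9), present at all three points. A hydrogen bond that is not drawn joins another hydrogen on nitrogen of the diphenylsquaramide to a carbonyl oxygen (two bonds from C9) at all three points. The carbonyl group on the alkene lies under the diene (endo), and the other approach is not told here.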